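Exam question: in the step `O=[C:6]1[CH:5]=[C:3](Cl)[C@H:4]1c1ccncc1>>O=[C:6]=[CH:5]/[C:3](Cl)=[CH:4]/c1ccncc1`, which bonds change, and how high is the barrier at its saddle point?

C6-C4 has to break, and it is the one bond lost; no bond forms between atoms that were apart in the reactant. C6-C5 rises to a double bond, C3-C4 rises to a double bond, and C5-C3 drops to a single bond.

The reactant as drawn is a cyclobutenone, a four-membered ring of carbons. C6 is its carbonyl carbon, bonded to the oxygen, to C5 and to C4. C5 carries one hydrogen and has a double bond to C3, and C3 carries the chlorine. C4 is the saturated ring atom: it bears one hydrogen and the nitrogen-containing aryl ring, is bonded to C3 and C6, and is the one stereocentre of the molecule.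

Cutting C6-C4 leaves C6 with two neighbours, the oxygen and C5, and leaves C4 with three, its hydrogen, the nitrogen-containing aryl ring and C3. Written with curved arrows, the electron pair of C6-C4 goes to C4 and C3, and the second pair between C5 and C3 goes to C5 and C6. C6 is then a ketene carbon with double bonds on both sides, and C4 is no longer a stereocentre.

The product is an open chain of the oxygen, C6, C5, C3 and C4: a ketene joined through C5 to a chlorinated alkene, with the nitrogen-containing aryl ring on C4 drawn trans to C5 across C3-C4. The nitrogen-containing aryl ring and the carbon-chlorine bond are the same in both structures. What remains is the height of the barrier to this ring opening.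

Each number in a solvent rests on single points at the gas-phase geometries, in electronic energy at B3LYP-D3(BJ)/def2-SVP, and is set against the gas phase; the barrier is counted from the minimum at the reactant end of the path; up to 0.5 kcal/mol counts as about the same. The calculation gives the ring opening a barrier of 18.1 kcal/mol in the gas phase. For acetonitrile, the conductor-like model raises the barrier by 1.2 kcal/mol; SMD raises it by 1.5 kcal/mol. For toluene, the conductor-like model raises the barrier by 0.6 kcal/mol; SMD raises it by 1.1 kcal/mol. In the conductor-like model the barrier comes out 0.6 kcal/mol higher in acetonitrile than in toluene. By charge is meant the IAO charge. The labelled atoms are C3, C4, C5 and C6, the carbons of the ring as drawn in the reactant, and the bonds that change at them are C6-C4, which breaks, C6-C5 and C3-C4, which rise to double bonds, and C5-C3, which drops to a single bond. At the transition state the labelled atoms bear 0.19 e more charge, signs aside, than at the reactant end of the path. In every 100 steps computed alike whose labelled atoms bear over 0.10 e more charge, signs aside, at the transition state, acetonitrile in the conductor-like model lowers the barrier in 64, raises it in 16 and leaves it about the same in 20: this step belongs to the 16 with the higher barrier; in SMD acetonitrile raises this step's barrier.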